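`C[C:7](C)=[CH:3]C[C:6](C)(O)[CH:5]=O`

Note for later. The ring of atoms in which the bonds change holds four atoms at the saddle point, C3, C7, C5 and C6, in this step: `C[C:7](C)=[CH:3]C[C:6](C)(O)[CH:5]=O>>C[C:7](C)([CH:5]=O)[CH:3]1C[C:6]1(C)O`. What changes in this step is this: two carbon-carbon bonds form, a carbon-carbon bond breaks and a carbon-carbon double bond becomes a single bond; the class of this step holds steps that start from one molecule, taken from a public data set and computed anew, that share one pattern of such changes with it. In the steps of one class the same bonds change and the same ones share an atom; the members have at most 10 non-hydrogen atoms. The reactant is one open-chain molecule, with an aldehyde at one end and an alkene toward the other. C7 is the alkene carbon with two methyl groups on it. C3 is its partner in the double bond and bears one hydrogen and a methylene group. That methylene group links C3 to C6. C6 carries a methyl group, a hydroxyl group and C5, and it has no hydrogen. C5 is the aldehyde carbon, with its hydrogen and its oxygen. Read along the chain, C5 and C7 are the two ends of a run of five carbons: C5, C6, the methylene carbon, C3, C7. C3 and C6 both hold the methylene carbon, so a bond between them closes a ring of three carbons. Now the changes: C6-C3 forms, C7-C5 forms, C6-C5 breaks and C7-C3 drops to a single bond. The product is a cyclopropane, and the methylene carbon is the third member of its ring. In that ring C6 bears the methyl and hydroxyl groups, and C3 bears C7 as its substituent. C7 is now a quaternary carbon, with its two methyl groups, C3 and the aldehyde carbon C5. Both barriers count from the minimum at the reactant end of the path, at B3LYP-D3(BJ)/def2-SVP in the gas phase, with geometries and harmonic frequencies of that level; in this class one molecule passes through the saddle point. Vibrations keep half a quantum each even at absolute zero: the zero-point energy; its change on the way to the saddle point goes into the barrier. This step's barrier goes from 68.3 kcal/mol in electronic energy to 67.1 kcal/mol with zero-point energy: by -1.2 kcal/mol. Four in five of 257 counted steps of the class show a correction from -3.1 kcal/mol to -1.3 kcal/mol, median -2.0 kcal/mol; this step's correction lies over that range. An estimate for a further step of the class: its electronic barrier with 2.0 kcal/mol taken off, give or take 1.1 kcal/mol; at least four counted steps in five bear that out. What the median correction gives here, 66.3 kcal/mol, misses the computed 67.1 kcal/mol by 0.8 kcal/mol: inside the margin; the margin is the longer of that range's two sides from the median, so a step beyond the end nearer the median can still lie inside it.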